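`COc1ccc([C:5]#[N+:4][O-:1])cc1.FC(F)(F)[C:3]#[CH:9]>>COc1ccc(-[c:5]2[n:4][o:1][cH:9][c:3]2C(F)(F)F)cc1`

`CC(C)[C:5]#[N+:4][O-:1].FC(F)(F)[C:3]#[CH:9]>>CC(C)[c:5]1[n:4][o:1][cH:9][c:3]1C(F)(F)F`

The two reactions drawn here belong to one class: read from left to right, each is a 1,3-dipolar cycloaddition of a nitrile oxide to an alkyne.

The single change between the two structures is the group on C5: a 4-methoxyphenyl ring in the 4-methoxyphenyl member, an isopropyl group in the isopropyl member. In the 4-methoxyphenyl member a ring carbon is bonded to C5, with the methoxy group opposite it on the benzene ring; in the isopropyl member the central carbon of the group, which bears two methyl groups and a hydrogen, is bonded to C5. C5 gains a bond in the cycloaddition, and the changed group sits directly on that atom. The rest of the drawing is common to both reactions. Each nitrile oxide has the chain of C5, N4 and O1, with a triple bond between C5 and N4, a positive formal charge on N4 and a negative one on O1. The partner in both is one terminal alkyne: C3 carries a trifluoromethyl group, C9 a hydrogen, and C3 and C9 are triply bonded. Two bonds form in each reaction, C5-C3 and O1-C9. No bond is drawn as breaking; the C5-N4 and C3-C9 triple bonds are drawn as double bonds in the product. Each product is a neutral isoxazole, a five-membered ring of C5, N4, O1, C9 and C3, with the trifluoromethyl group on C3 and the hydrogen on C9.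

A barrier means, for both members, the height above the separated molecules; one set of geometries, from the gas phase, serves both media; a gap is called only where it is larger than 1.0 kcal/mol; the kind of energy and the level stay the same throughout: electronic energy, at B3LYP-D3(BJ)/def2-SVP.

In the gas phase one finds a barrier of 6.3 kcal/mol for the 4-methoxyphenyl member and of 4.7 kcal/mol for the isopropyl member: the isopropyl member has the lower barrier, by 1.6 kcal/mol.

The 4-methoxyphenyl member's barrier stands at 7.4 kcal/mol and the isopropyl member's at 6.4 kcal/mol in a conductor-like polarizable continuum model of toluene: 1.0 kcal/mol apart, and so too close to call.

The 4-methoxyphenyl member's barrier moves by +1.1 kcal/mol from the gas phase to the conductor-like model of toluene, the isopropyl member's by +1.7 kcal/mol; taken as the isopropyl member's barrier less the 4-methoxyphenyl member's, the gap is -1.6 kcal/mol in the gas phase and -1.0 kcal/mol in the conductor-like model of toluene, a move of 0.6 kcal/mol.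

Over 342 counted pairs, made of 234 reactions of this class, the sizes of the moves have these medians: 1.1 kcal/mol for a barrier, 0.2 kcal/mol for a gap; for eight of ten gaps the move is 0.5 kcal/mol or less; taken over the 180 pairs whose gap is called in the gas phase: the same order in the conductor-like model of toluene in 162, the other order in none, too close to call in 18; this pair is among those counted.

Where a further pair of the class comes in, take the gap in the gas phase as the estimate of the gap in the conductor-like model of toluene, usually to within 0.5 kcal/mol; a single barrier is another matter: its median move, 1.1 kcal/mol, is at least twice the gap's, 0.2 kcal/mol; the 0.5 kcal/mol comes from the spread of the gaps' moves and says nothing of the error of the continuum model.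

The gap of this pair moves by 0.6 kcal/mol, which lies beyond the 0.5 kcal/mol that covers eight cases of ten; the order of the two is called in the gas phase and too close to call in the conductor-like model of toluene.

How often such an estimate holds was counted on some computed cases of the class; for further cases it may hold less often.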